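`CC(=O)[CH:8]=[N+:7]=[N-:2].FC(F)(F)[C:3]#[CH:1]>>CC(=O)[C@@H:8]1[N:7]=[N:2][C:3](C(F)(F)F)=[CH:1]1`

`c1ccc([CH:8]=[N+:7]=[N-:2])cc1.FC(F)(F)[C:3]#[CH:1]>>FC(F)(F)[C:3]1=[CH:1][C@@H:8](c2ccccc2)[N:7]=[N:2]1`

One class holds both reactions shown: taken from left to right as drawn, either one is a 1,3-dipolar cycloaddition of a diazo compound to an alkyne.

Both reactions use the same alkyne partner: C3 carries the trifluoromethyl group and C1 carries a hydrogen. Beside it on the left-hand side of each reaction stands a diazo compound with the chain C8, N7, N2, and C8 carries one hydrogen and the group that differs. In the acetyl member that group is acetyl; in the phenyl member it is phenyl. On the right-hand side of each reaction stands one molecule, a ring of five atoms made up of C8, N7, N2, C3 and C1. The ring has two bonds that the left-hand side lacks: C8-C1 forms, and N2-C3 forms. C8-N7, drawn double on the left-hand side, drops to a single bond. C1-C3, drawn triple on the left-hand side, is a double bond in the ring. The plus charge on N7 and the minus charge on N2 are gone from the drawing of the product. No drawn link between two atoms is lost. The changed group sits directly on C8 on both sides: on the diazo carbon at the left, and on the ring carbon between N7 and C1 at the right. C8 is itself an atom whose bonds change. In the acetyl member the carbonyl carbon of the group is the atom joined to C8; in the phenyl member it is a carbon of the benzene ring.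

Lower means more negative or less positive, and a lower member is named only where the two differ by more than 1.0 kcal/mol; right-hand side less left-hand side, taken between the separate, relaxed molecules of the two sides: that is either member's reaction energy; the level B3LYP-D3(BJ)/def2-SVP and electronic energy are common to the four reaction energies; structures are not part of the comparison: reactants and products are the gas-phase ones in both media.

In the gas phase the acetyl member shows a reaction energy of -50.3 kcal/mol, the phenyl member one of -53.0 kcal/mol; the two differ by 2.7 kcal/mol, with the phenyl member the lower.

The acetyl member has a reaction energy of -50.3 kcal/mol in a conductor-like polarizable continuum model of acetonitrile, the phenyl member one of -54.6 kcal/mol; the difference comes to 4.3 kcal/mol, and the lower value belongs to the phenyl member.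

Run the phenyl member's reaction forwards and the acetyl member's backwards, on paper: the energy of that exchange is the phenyl member's reaction energy less the acetyl member's.

Between the gas phase and the conductor-like model of acetonitrile the shifts in reaction energy are 0.0 kcal/mol for the acetyl member, -1.6 kcal/mol for the phenyl member; the difference was -2.7 kcal/mol and becomes -4.3 kcal/mol: a change of 1.6 kcal/mol.

The count for this class covers 329 pairs built from 315 reactions: one reaction energy shifts by 1.0 kcal/mol and a pair's difference by 0.6 kcal/mol (median sizes); in eight pairs out of ten the difference changes by 1.6 kcal/mol at most; a lower member is named in the gas phase in 261 pairs; in the conductor-like model of acetonitrile that member stays lower in 227, gives way in none, and the call is too close in 34; this pair is part of that count.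

Given a further pair from this class, carry the difference in the gas phase over unchanged; eight times out of ten the difference in the conductor-like model of acetonitrile lies within 1.6 kcal/mol of that; of the 261 ranked pairs the ranking survives in 227; single reaction energies are shifted more, but less than twice as much: 1.0 kcal/mol against 0.6 kcal/mol in the median; agreement between the two settings is counted; the accuracy of the continuum model is a separate matter.

Carried over unchanged, this pair's difference would be off by 1.6 kcal/mol, within the 1.6 kcal/mol allowed; and the phenyl member keeps the lower reaction energy from the gas phase to the conductor-like model of acetonitrile.

How often such an estimate holds was counted on some computed cases of the class; for further cases it may hold less often.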